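`[CH:3]#[N+:5][NH-:7].C[C:8](c1ccoc1)=[O:2]`

Five atoms, C3, N5, N7, C8 and O2, make up the ring in which the bonds change in the step `[CH:3]#[N+:5][NH-:7].C[C:8](c1ccoc1)=[O:2]>>C[C@:8]1(c2ccoc2)[NH:7][N:5]=[CH:3][O:2]1`. As drawn, from left to right, this step is a 1,3-dipolar cycloaddition of a nitrile imine to a carbonyl group. Partner A is `[CH:3]#[N+:5][NH-:7]`, which bears C3, N5 and N7, and partner B is `C[C:8](=[O:2])c1ccoc1`, which bears O2 and C8. Reading the drawing around this ring, two new bonds have to form, C3-O2 and N7-C8. C3-N5 is drawn triple in partner A and double in the product, and O2-C8 drops to a single bond. The substituents are easy to place: C3 and N7 each carry one hydrogen, while C8 carries a methyl group and a furan ring. The drawing leaves several questions open. How far apart are the reacting atoms at the saddle point? How far has each new bond come there, and what has happened to the bonds already present? What does it cost to reach this point, and where does the step end?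

Charges are IAO charges and bond orders are Wiberg bond orders in the IAO basis, at B3LYP-D3(BJ)/def2-SVP. The saddle point, with a single imaginary frequency of 419i cm-1, has lengths of 2.00 Å for C3-O2 and 2.24 Å for N7-C8 at the transition state. As for progress, C3-O2 has made 29% of its change in bond order, and N7-C8 has made 27% of its change in bond order. At the transition state, C3-O2 and N7-C8 are about equally far along. Among the bonds already present, the saddle point shows C3-N5 with a bond order of 2.10 at the transition state, O2-C8 with a bond order of 1.52 and N5-N7 with a bond order of 1.41. This is an early transition state, and along the path the bonds change in one stage.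

Does charge shift on the carbon of partner A that meets the oxygen? The calculation has C3 with a charge of -0.19 e at the reactant end of the path and C3 with a charge of -0.03 e at the transition state. The oxygen itself stands at O2 with a charge of -0.44 e at the reactant end of the path and O2 with a charge of -0.44 e at the transition state. Of the two pairings of frontier orbitals between the partners, which has the wider gap? Here the gap from the HOMO of partner B to the LUMO of partner A at B3LYP-D3(BJ)/def2-SVP, 6.1 eV, is larger than the gap from the HOMO of partner A to the LUMO of partner B at B3LYP-D3(BJ)/def2-SVP, 5.2 eV.

Now the energies. The level is ωB97M-V/def2-TZVP//B3LYP-D3(BJ)/def2-SVP in the gas phase and the energies are given in electronic energy with zero-point energy, unless something else is named; a barrier is counted from the complex of the two partners. How high is the climb? The calculation gives a barrier of 15.0 kcal/mol in electronic energy with zero-point energy above the complex of the two partners at ωB97M-V/def2-TZVP//B3LYP-D3(BJ)/def2-SVP in the gas phase. What does it cost to bend each partner into its shape at the saddle point? Here the electronic distortion energy of partner A at B3LYP-D3(BJ)/def2-SVP in the gas phase, 18.5 kcal/mol, is larger than that of partner B, 5.5 kcal/mol. Set against this cost is an electronic interaction energy of -16.6 kcal/mol between the two distorted partners at the transition state at B3LYP-D3(BJ)/def2-SVP in the gas phase. Where does the step end? The path closes with a -42.1 kcal/mol reaction energy in electronic energy with zero-point energy between the minima at the two ends of the path at ωB97M-V/def2-TZVP//B3LYP-D3(BJ)/def2-SVP in the gas phase.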